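`O=[C:8]=[CH:4]Cl.C1CC([CH:9]=[O:3])C1>>O=[C:8]1[C@H:4](Cl)[C@@H:9](C2CCC2)[O:3]1`

`O=[C:8]=[CH:4]F.C1CC([CH:9]=[O:3])C1>>O=[C:8]1[C@H:4](F)[C@@H:9](C2CCC2)[O:3]1`

One class holds both reactions shown: taken from left to right as drawn, either one is a [2+2] cycloaddition of a ketene with a carbonyl compound to a beta-lactone.

The aldehyde on the left-hand side is the same molecule in both reactions: a cyclobutane ring carrying a formyl group, whose carbon is C9 and whose oxygen is O3. Beside it stands a ketene, in which C8 is the central carbon, doubly bonded to an oxygen that carries no label, and C4 is the carbon at the other end of the chain. The right-hand side of each reaction is a single molecule, a beta-lactone with a four-membered ring. That ring runs through C8, C4, C9 and O3, and the cyclobutane ring hangs on C9. Two bonds stand on the right-hand side that the left-hand side lacks, C4-C9 and C8-O3, and the two reactions share them. No connection between two atoms is gone: C4-C8 drops to a single bond, and C9-O3 drops to a single bond. The one group that is changed is the halogen: chlorine in the chloro member, fluorine in the fluoro member. On both sides it sits directly on C4, an atom whose bonds change: on the left-hand side on the end carbon of the ketene, on the right-hand side on the ring carbon between C8 and C9.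

A reaction energy is, for both members, the difference between the separate, relaxed molecules of the two sides, left-hand side subtracted from right-hand side; reaction energies are ranked with their signs, the more negative being the lower, and not ranked at 1.0 kcal/mol or less apart; gas phase and electronic energy are common to the four reaction energies; at neither level is a structure relaxed again: reactants and products stand as optimised at B3LYP-D3(BJ)/def2-SVP.

The chloro member has a reaction energy of -33.7 kcal/mol at B3LYP/def2-SVP, the fluoro member one of -41.1 kcal/mol: a difference of 7.4 kcal/mol, and the fluoro member lies lower.

For the reaction energy at B3LYP-D3(BJ)/def2-SVP the calculation returns -39.0 kcal/mol for the chloro member and -45.7 kcal/mol for the fluoro member: a difference of 6.7 kcal/mol, and the fluoro member lies lower.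

Subtracting the chloro member's reaction energy from the fluoro member's gives the energy of a formal exchange: the fluoro member's reaction forwards, the chloro member's backwards.

As the level changes, the chloro member's reaction energy shifts by -5.3 kcal/mol, the fluoro member's by -4.6 kcal/mol; the difference between the two changes by 0.7 kcal/mol, from -7.4 kcal/mol to -6.7 kcal/mol.

From 357 reactions of this class 461 pairs were formed and counted: a reaction energy shifts by 5.4 kcal/mol in the median, a difference by 0.9 kcal/mol (sizes only); eight in ten differences change by 1.5 kcal/mol at most; for the 396 pairs that can be ranked at B3LYP/def2-SVP, the ranking at B3LYP-D3(BJ)/def2-SVP is the same in 379, reversed in none and too close to call in 17; this pair was itself counted for the class.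

On a further pair from this class, take the difference as it stands at B3LYP/def2-SVP and use that value at B3LYP-D3(BJ)/def2-SVP: eight pairs out of ten stay within 1.5 kcal/mol; the lower member stays the lower in 379 of 396 pairs that can be ranked; a difference changes by 0.9 kcal/mol in the median, a reaction energy on its own shifts by 5.4 kcal/mol: at least twice as much; agreement between the two settings is counted; the accuracy of either level is a separate matter.

The rule, applied to this pair, misses by 0.7 kcal/mol, within the 1.5 kcal/mol allowed; at B3LYP/def2-SVP as at B3LYP-D3(BJ)/def2-SVP, the lower reaction energy belongs to the fluoro member.

How often such an estimate holds was counted on some computed cases of the class; for further cases it may hold less often.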